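`O[CH2:8][CH:5]1[CH2:4][CH2:7][N:2]([c:1]2c(OC3CN(c4nc5ccccc5s4)C3)ncc[n:6]2)[CH2:3][CH2:9]1`

A: Beside the moving part sit a pyrazine ring, bonded through C1 to N2, and a hydroxymethyl group, bonded through C8 to C5. The pyrazine carbon next to C1 carries an oxygen leading to an azetidine ring, whose nitrogen bears a benzothiazole.

B: Show me the drawing.

A: `O[CH2:8][CH:5]1[CH2:4][CH2:7][N:2]([c:1]2c(OC3CN(c4nc5ccccc5s4)C3)ncc[n:6]2)[CH2:3][CH2:9]1`

B: Which atoms move?

A: The ring C9-C3-N2-C7-C4-C5, closed by the bond between C5 and C9.

B: What happens to that ring?

A: The step is a piperidine ring leaving its chair.

B: Where do the energies come from?

A: The neural network potential OrbMol v2 gave energies and geometries alike.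

B: Before any of that ran, a forecast was made from the drawing alone. How did it go?

A: The forecaster began from a plain saturated ring of this kind, whose crest and twist-boat both lay well above the chair, and took that as the yardstick. The forecaster then reasoned that N2, bonded directly to the electron-poor pyrazine, gave its lone pair to that ring and sat nearly flat, so the ring was already somewhat opened there and both crest and twist-boat would come down a little. The forecaster also judged that the alkoxy group beside the attachment point turned the aryl plane and crowded C3 and C7, a contact the twist-boat could partly relieve, though conjugation might suffer if N2 had to pyramidalise. C8, in the forecaster's view, could keep a pseudo-equatorial place in the twist-boat and add little penalty. The hydroxyl, the forecaster thought, could rotate but found no good acceptor nearby, N2 being delocalised and the pyrazine nitrogens far away, and the distant benzothiazole and azetidine were counted as spectators. The forecaster therefore committed to a barrier a little under that of the plain ring and a twist-boat somewhat nearer the chair than the plain ring's.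

B: Which seat does the hydroxymethyl group take at the outset?

A: C8 on C5 is equatorial in the starting chair.

B: Where does the ring go?

A: From the chair the ring goes over to a twist-boat.

B: What stands behind those geometries?

A: The potential was trained to reproduce ωB97M-V/def2-TZVPD.

B: And the crest?

A: All is gas phase and electronic energy, with the starting form as the zero, save where noted. The search located a saddle point 8.7 kcal/mol above the start in electronic energy. Only one starting conformer was followed.

B: What do the thermal terms do?

A: They give a free energy barrier of 8.4 kcal/mol at 298 K (low modes after Grimme).

B: What does the ring look like up there?

A: At the transition state the ring's puckering amplitude comes to 0.59 Å; it is 0.56 Å in the chair and 0.76 Å in the twist-boat. At the transition state the twist about N2-C1 (zero when flat) comes to about 10°.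

B: Where does the path end?

A: The end lies 4.4 kcal/mol above the start in electronic energy. In free energy at 298 K the end lies at 3.9 kcal/mol against the start. The twist-boat sits behind a barrier of 4.3 kcal/mol in electronic energy for the way back.

B: Does the path reach the other chair?

A: The step stops short of the other chair, which was not computed.

B: How did the forecast do on the crest?

A: For the barrier in electronic energy the guess was 9.8 kcal/mol, 1.1 kcal/mol too high.

B: And on the end point?

A: The forecast of 4.6 kcal/mol for end minus start in electronic energy was 0.2 kcal/mol too high.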